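What do the structures themselves commit us to? The step as drawn is `COC(=O)[C@:4]12C[C@H](OC)[C@H:1]([CH:3]=[CH:9]1)[O:6][C:5]2=O>>COC(=O)[C:4]1=[CH:9][CH:3]=[CH:1][C@@H](OC)C1.O=[C:5]=[O:6]`. C4 carries the methyl ester group and is bonded to C5, the carbonyl carbon of the lactone bridge. C1 carries O6, the other end of that bridge, and its ring neighbour on the saturated side bears the methoxy group. C3 and C9 are joined by a double bond, with C3 bonded to C1 and C9 bonded to C4. The step drawn here, read from left to right, is a retro-Diels-Alder loss of carbon dioxide from the bicyclic adduct of a 2-pyrone and an alkene. Two bonds break, C4-C5 and C1-O6. C4-C9 rises to a double bond, C3-C1 rises to a double bond, and C9-C3 drops to a single bond. O6-C5 rises to a double bond in the carbon dioxide that leaves.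

What, then, is the height of the saddle point between these two ends? And how far does that height depend on what is counted? Any number needs a convention, and here barriers are counted from the reactant at its lowest located minimum; unless something else is named they are given in electronic energy, in the gas phase, at ωB97M-V/def2-TZVP//B3LYP-D3(BJ)/def2-SVP. On that footing the step has a 38.3 kcal/mol barrier in electronic energy above the reactant at its lowest located minimum at ωB97M-V/def2-TZVP//B3LYP-D3(BJ)/def2-SVP in the gas phase.

A bare electronic energy ignores vibration, so what happens once vibration enters? With zero-point energy included, the calculation arrives at a 36.1 kcal/mol barrier in electronic energy with zero-point energy above the reactant at its lowest located minimum at ωB97M-V/def2-TZVP//B3LYP-D3(BJ)/def2-SVP in the gas phase. The next kind of energy is enthalpy, where the step has a 36.4 kcal/mol barrier in enthalpy above the reactant at its lowest located minimum at ωB97M-V/def2-TZVP//B3LYP-D3(BJ)/def2-SVP in the gas phase.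

The free energy of activation is the free energy of the saddle point minus that of the reactant, the quantity that enters the rate constant exponentially. With harmonic modes, the computed step has a 35.8 kcal/mol barrier in free energy (harmonic, 1 atm) above the reactant at its lowest located minimum at ωB97M-V/def2-TZVP//B3LYP-D3(BJ)/def2-SVP in the gas phase. What does the treatment of the low modes do to this? The same saddle point shows a 35.8 kcal/mol barrier in free energy (low modes after Grimme, 1 atm) above the reactant at its lowest located minimum at ωB97M-V/def2-TZVP//B3LYP-D3(BJ)/def2-SVP in the gas phase. The standard state remains to be checked. Harmonic modes then come with a 35.8 kcal/mol barrier in free energy (harmonic, 1 M) above the reactant at its lowest located minimum at ωB97M-V/def2-TZVP//B3LYP-D3(BJ)/def2-SVP in the gas phase. Low modes after Grimme come with a 35.8 kcal/mol barrier in free energy (low modes after Grimme, 1 M) above the reactant at its lowest located minimum at ωB97M-V/def2-TZVP//B3LYP-D3(BJ)/def2-SVP in the gas phase.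

A sceptic still has to ask what the functional and basis set contribute, with the geometries left untouched. In the calculation, keeping the structures of the saddle point and of the minima on both sides as B3LYP-D3(BJ)/def2-SVP gave them, the barrier in electronic energy above the reactant at its lowest located minimum in the gas phase is 31.2 kcal/mol at B3LYP-D3(BJ)/def2-SVP, 31.4 kcal/mol at B3LYP/6-31G(d), 38.5 kcal/mol at M06-2X/def2-TZVP, 35.0 kcal/mol at PBE0-D3(BJ)/def2-TZVP and 38.3 kcal/mol at ωB97M-V/def2-TZVP. How far is each from the level that produced the geometries? Set against B3LYP-D3(BJ)/def2-SVP, B3LYP/6-31G(d)//B3LYP-D3(BJ)/def2-SVP moves the barrier, counted from the reactant at its lowest located minimum, by 0.2 kcal/mol, which counts as about the same, both in electronic energy in the gas phase. Set against B3LYP-D3(BJ)/def2-SVP, PBE0-D3(BJ)/def2-TZVP//B3LYP-D3(BJ)/def2-SVP raises the barrier, counted from the reactant at its lowest located minimum, by 3.8 kcal/mol, both in electronic energy in the gas phase. Set against B3LYP-D3(BJ)/def2-SVP, M06-2X/def2-TZVP//B3LYP-D3(BJ)/def2-SVP raises the barrier, counted from the reactant at its lowest located minimum, by 7.3 kcal/mol, both in electronic energy in the gas phase.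

Where does the step lead? The step has a reaction energy of -17.3 kcal/mol in electronic energy between the minima at the two ends of the path at B3LYP-D3(BJ)/def2-SVP in the gas phase. It also has a reaction energy of -12.9 kcal/mol in electronic energy between the minima at the two ends of the path at ωB97M-V/def2-TZVP//B3LYP-D3(BJ)/def2-SVP in the gas phase.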